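The bonds to be made and broken in `CC(C)(C)[S:1][O:5][CH2:7][C:6]#[C:3]c1cccnc1>>CC(C)(C)[S@:1](=[O:5])[C:3](c1cccnc1)=[C:6]=[CH2:7]` are C3-S1, which forms, and C7-O5, which breaks. S1 carries the tert-butyl group on both sides of the arrow, and C3 carries the pyridine ring on both sides. The drawing also shows other changes around these two: C6-C7 rises to a double bond, O5-S1 rises to a double bond, and the triple bond C3-C6 drops to a double bond. C3, C6 and C7 end as the allene unit of the product, while S1 and O5 end as its sulfoxide. As drawn, from left to right, this step is a [2,3]-sigmatropic rearrangement of a propargylic sulfenate to an allenyl sulfoxide. At the saddle point, the reacting atoms S1, O5, C7, C6 and C3 form a ring of five atoms.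

The saddle point and the minima on both sides were optimised at B3LYP-D3(BJ)/def2-SVP in gas phase, and every other level in this discussion is a single point on those geometries. Two questions are open. How high is the barrier at each level, and what sign does the reaction energy take at each? The comparison concerns this one saddle point, and it offers no ground for calling any of the levels right.

Unless something else is named, barriers are counted from the reactant at its lowest located minimum and given in electronic energy, in the gas phase, at B3LYP-D3(BJ)/def2-SVP. At the level of the geometries, the calculation arrives at a barrier of 19.8 kcal/mol in electronic energy above the reactant at its lowest located minimum at B3LYP-D3(BJ)/def2-SVP in the gas phase. The product side of the same step comes out with a reaction energy that comes to 4.6 kcal/mol in electronic energy between the reactant and the product, each at its lowest located minimum at B3LYP-D3(BJ)/def2-SVP in the gas phase.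

Take PBE0-D3(BJ)/def2-TZVP next. For the climb to the saddle point, these single points yield a barrier of 16.3 kcal/mol in electronic energy above the reactant at its lowest located minimum at PBE0-D3(BJ)/def2-TZVP//B3LYP-D3(BJ)/def2-SVP in the gas phase. Set against B3LYP-D3(BJ)/def2-SVP, PBE0-D3(BJ)/def2-TZVP//B3LYP-D3(BJ)/def2-SVP lowers the barrier, counted from the reactant at its lowest located minimum, by 3.5 kcal/mol; both barriers are in electronic energy in the gas phase. For the step from end to end, the same single points have a reaction energy that comes to -6.9 kcal/mol in electronic energy between the reactant and the product, each at its lowest located minimum at PBE0-D3(BJ)/def2-TZVP//B3LYP-D3(BJ)/def2-SVP in the gas phase.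

The remaining level is ωB97X-D/def2-TZVP. On the same structures, the climb comes out as a barrier of 21.8 kcal/mol in electronic energy above the reactant at its lowest located minimum at ωB97X-D/def2-TZVP//B3LYP-D3(BJ)/def2-SVP in the gas phase. From end to end, this step then shows a reaction energy that comes to -3.8 kcal/mol in electronic energy between the reactant and the product, each at its lowest located minimum at ωB97X-D/def2-TZVP//B3LYP-D3(BJ)/def2-SVP in the gas phase. Set against B3LYP-D3(BJ)/def2-SVP, ωB97X-D/def2-TZVP//B3LYP-D3(BJ)/def2-SVP raises the barrier, counted from the reactant at its lowest located minimum, by 2.0 kcal/mol; both barriers are in electronic energy in the gas phase.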